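`[H]/N=[C:6]([C:8](C)=N)\[CH:4]=[N:2]/[H]`

Four atoms make up the ring in which everything changes: C4, N2, C6 and C8. In the reactant `[H]/N=[C:6]([C:8](C)=N)\[CH:4]=[N:2]/[H]` they form an open chain. C8, the imine carbon that bears the methyl group, is bonded to C6; C6, itself an imine carbon, is bonded to C4; and C4 is the aldimine carbon, double-bonded to N2. In the product `[H]/N=[C:8](/C)[C@H:4]1[NH:2]/[C:6]1=N\[H]` a three-membered ring has appeared, made of C4, N2 and C6, and the methyl imine carbon C8 now hangs on C4.

Setting the two drawings side by side gives the list of changes. C8-C4 forms. C6-N2 forms, which closes the small ring. C6-C8 breaks. C4-N2 drops to a single bond. The imine group on C6 is a double bond in both drawings, outside the new ring in the product, and the bond between C4 and C6 is kept. In plain terms the whole methyl imine unit shifts from C6 to its neighbour C4, while N2 takes the place it leaves on C6.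

How far apart are these atoms at the saddle point? The calculation gives lengths of 1.89 Å for C8-C4 and 2.46 Å for C6-N2 and 2.20 Å for C6-C8 at the transition state.

Which of the three bonds has changed by the greatest share there? A word on the measure is needed: the bond orders are of Wiberg's kind, in the IAO basis and the charges are IAO charges, at B3LYP-D3(BJ)/def2-SVP on the data set's geometries. For the migrating carbon, C6-C8 stands at 73% of its change in bond order at the transition state, and C8-C4 stands at 44% of its change in bond order. Between the old and the new bond of C8, at the transition state, C8-C4 is less advanced than C6-C8. What about the ring closure? For that bond, C6-N2 stands at 22% of its change in bond order at the transition state, and the bond order of C8-C4 at the transition state, 0.44, is larger than that of C6-N2, 0.27. Has the double bond of the aldimine given way? The calculation finds a C4-N2 bond order of 1.47 at the transition state. Does the nitrogen that has to attack C6 carry charge? It shows a charge of -0.60 e on N2, next to a charge of 0.14 e on C6.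

Does the saddle point look like the reactant or like the product? Over the whole set, the three forming and breaking bonds have made 46% of their change in bond order on average at the transition state, and this is a central transition state.

Now to the energies, and a note on convention comes with them: the level is B3LYP-D3/TZVP in the gas phase and the energies are given in electronic energy, unless something else is named; a barrier is counted from the reactant as the data set optimised it on its own. The RGD1 data set reports no path followed from this saddle point at a DFT level; it assigned the saddle point to this reaction with a trained classifier; the energies, at B3LYP-D3/TZVP, are the set's own, and the bond orders and charges are ours, at B3LYP-D3(BJ)/def2-SVP on the set's geometries.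

How high is the climb for moving a carbon group and closing a three-membered ring in one step? The calculation gives a 73.9 kcal/mol barrier in electronic energy at B3LYP-D3/TZVP in the gas phase (above the reactant as the data set optimised it on its own). How do the open chain and the ring compare? The result is a reaction energy of 15.8 kcal/mol in electronic energy at B3LYP-D3/TZVP in the gas phase (between the molecules of the two sides, each as the data set optimised it on its own). For the way back, opening the ring again, the calculation gives a 58.2 kcal/mol reverse barrier in electronic energy at B3LYP-D3/TZVP in the gas phase (above the product as the data set optimised it on its own).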